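`CC[C:2]1=[CH:7][CH:8]=[CH:9]C1.O=C[C:6](Br)=[CH2:5]`

Two new bonds have to be made, C2-C6 and C9-C5, and none has to be broken outright. The diene `CC[C:2]1=[CH:7][CH:8]=[CH:9]C1` is a five-membered ring that carries an ethyl group on C2, and its conjugated carbons run C2, C7, C8, C9. The partner `O=C[C:6](Br)=[CH2:5]` has its double bond between C6 and C5; C6 bears both the bromine and the aldehyde group, while C5 is a plain methylene end. As the two ends of the diene join the two alkene carbons, C2-C7 drops to a single bond, C8-C9 drops to a single bond, C6-C5 drops to a single bond, and C7-C8 rises to a double bond. The outcome is the bicyclic product `CC[C@@:2]12[CH:7]=[CH:8][C@@H:9](C1)[CH2:5][C@@:6]2(Br)C=O`, in which C2 and C6 are neighbouring carbons without hydrogen. At the saddle point the reacting atoms form a ring of six atoms, the approach is exo, and the bromo aldehyde is s-cis. The saddle point and the minima on both sides were optimised at B3LYP-D3(BJ)/def2-SVP in the gas phase, and every other level is a single point on those geometries. How high is the barrier at the geometry's own level, and how much energy is set free? A convention comes before the numbers: unless something else is named, an energy here is an electronic energy at B3LYP-D3(BJ)/def2-SVP in the gas phase, and a barrier is counted from the separated molecules. The optimised structures yield a barrier in electronic energy above the separated molecules at B3LYP-D3(BJ)/def2-SVP in the gas phase that comes to 1.2 kcal/mol. The step as a whole has a reaction energy of -28.7 kcal/mol in electronic energy between the separate, relaxed molecules of the two sides at B3LYP-D3(BJ)/def2-SVP in the gas phase. What does the same saddle point give elsewhere? With another basis set the single points give a barrier in electronic energy above the separated molecules at B3LYP-D3(BJ)/6-31G(d)//B3LYP-D3(BJ)/def2-SVP in the gas phase that comes to 0.2 kcal/mol. As for the shift, set against B3LYP-D3(BJ)/def2-SVP, B3LYP-D3(BJ)/6-31G(d)//B3LYP-D3(BJ)/def2-SVP moves the barrier, counted from the separated molecules, by 0.9 kcal/mol, which counts as about the same, both in electronic energy in the gas phase. Next comes a barrier in electronic energy above the separated molecules at M06-2X/6-31G(d)//B3LYP-D3(BJ)/def2-SVP in the gas phase that comes to 4.7 kcal/mol, beside a reaction energy of -34.5 kcal/mol in electronic energy between the separate, relaxed molecules of the two sides at M06-2X/6-31G(d)//B3LYP-D3(BJ)/def2-SVP in the gas phase. Here, set against B3LYP-D3(BJ)/def2-SVP, M06-2X/6-31G(d)//B3LYP-D3(BJ)/def2-SVP raises the barrier, counted from the separated molecules, by 3.5 kcal/mol, both in electronic energy in the gas phase. Two levels remain. One of them returns a barrier in electronic energy above the separated molecules at ωB97X-D/def2-TZVP//B3LYP-D3(BJ)/def2-SVP in the gas phase that comes to 9.4 kcal/mol. For it, set against B3LYP-D3(BJ)/def2-SVP, ωB97X-D/def2-TZVP//B3LYP-D3(BJ)/def2-SVP raises the barrier, counted from the separated molecules, by 8.3 kcal/mol, both in electronic energy in the gas phase. The other has a barrier in electronic energy above the separated molecules at ωB97M-V/def2-TZVP//B3LYP-D3(BJ)/def2-SVP in the gas phase that comes to 9.1 kcal/mol. Set against B3LYP-D3(BJ)/def2-SVP, ωB97M-V/def2-TZVP//B3LYP-D3(BJ)/def2-SVP raises the barrier, counted from the separated molecules, by 7.9 kcal/mol, both in electronic energy in the gas phase.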